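Exam question: what does "the barrier" of this one saddle point mean, given that several different numbers can be quoted for it?

The step is `c1csc(c1)C(/C=C/c1[c:7]([O-:5])c(C(C)C)cc(c1)/C=N/Nc1nc2ccccc2s1)=O.C[CH2:2][Br:6]>>c1(/C=C/C(=O)c2cccs2)[c:7](c(cc(c1)/C=N/Nc1nc2c(cccc2)s1)C(C)C)[O:5][CH2:2]C.[Br-:6]`. In the substrate, O5 carries the formal negative charge and sits on the ring carbon C7, whose two ring neighbours bear an isopropyl group and the enone chain. In the bromoethane, C2 is the methylene carbon, bonded to a methyl group and to Br6. Comparing the two sides of the reaction, O5-C2 forms and C2-Br6 breaks. In the product, O5 bears an ethyl group, and Br6 is the bromide ion.

The drawing shows a substitution of halide by an aryloxide.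

How high is the barrier at this saddle point? What happens to the number when the kind of energy is changed? From where is it counted?

Gas-phase electronic energy is meant, counted from the separate molecules, unless said otherwise. The origin of structures and energies is the neural network potential OrbMol v2.

The saddle point of this step has a barrier of 12.0 kcal/mol in electronic energy above the separated molecules. The barrier rests on one initial conformer.

Does the number change with the kind of energy? The barrier counted from the separated molecules rises by 12.9 kcal/mol as free energy (low modes after Grimme, 298 K, 1 atm) is used instead of electronic energy. In the treatment of low modes after Grimme, each vibration's entropy lies between that of a harmonic oscillator and that of a free rotor, the softer the vibration the closer to the rotor, while zero-point energy and enthalpy stay harmonic. On this footing the saddle point has a barrier of 24.9 kcal/mol in free energy above the isolated molecules.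

Two partners also offer two zeros for the count, so where does each one lie? The electronic barrier is 9.8 kcal/mol higher from the partners' complex than from the isolated molecules. The same saddle point then carries a barrier of 21.8 kcal/mol in electronic energy above the complex of the two partners. In free energy it carries a barrier of 21.7 kcal/mol in free energy above the complex of both partners. The potential approximates ωB97M-V/def2-TZVPD.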